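From the drawn reaction `CC(C)(C)[C:6]([CH:2]=[CH2:8])=[CH2:4].FC(F)[CH:7]=[O:1]>>CC(C)(C)[C:6]1=[CH:2][CH2:8][O:1][C@H:7](C(F)F)[CH2:4]1` the forecaster reasoned that the two new bonds would not advance equally. As drawn, from left to right, this step is a hetero-Diels-Alder reaction of a diene with a heterodienophile. Partner A is `[CH2:8]=[CH:2][C:6](=[CH2:4])C(C)(C)C`, which bears C2, C4, C6 and C8, and partner B is `[O:1]=[CH:7]C(F)F`, which bears O1 and C7. Partner A carries a tert-butyl group on C6, next to the methylene end C4, and partner B carries a difluoromethyl group on the carbonyl carbon C7. C4-C7 and C8-O1 form, so a ring of six atoms closes. C6-C2 rises to a double bond, and C4-C6, C2-C8 and C7-O1 each drop to a single bond.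

The forecaster reasoned that the difluoromethyl group would make C7 a good electrophile and that the oxygen would be the less electrophilic end. The tert-butyl group should make the adjacent end C4 more nucleophilic, and that should draw C7 towards C4. The forecaster pictured a transition state with a developed C4-C7 bond and a C8-O1 bond that would still be long. The strong carbon-oxygen pi bond should hinder the step, while the fluorinated aldehyde should lower the acceptor orbital. The forecaster judged that these two effects would set the barrier. It concluded that the developed carbon-carbon bond would make the transition state central on the path.

Now the calculation. For its energies, the level is ωB97M-V/def2-TZVP//B3LYP-D3(BJ)/def2-SVP in the gas phase, the energies are given in electronic energy and a barrier is counted from the separated molecules, unless something else is named. The path runs in one stage, through a saddle point with a single imaginary frequency of 508i cm-1. The climb to that saddle point comes out as a 16.2 kcal/mol barrier above the separated molecules, in electronic energy at ωB97M-V/def2-TZVP//B3LYP-D3(BJ)/def2-SVP in the gas phase. The blind forecast of 22.0 kcal/mol for the barrier in electronic energy above the separated molecules at ωB97M-V/def2-TZVP//B3LYP-D3(BJ)/def2-SVP in the gas phase came out 5.8 kcal/mol too high. Across the whole step the balance is a reaction energy of -36.2 kcal/mol between the separate, relaxed molecules of the two sides, in electronic energy at ωB97M-V/def2-TZVP//B3LYP-D3(BJ)/def2-SVP in the gas phase.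

Geometry comes next. The optimised saddle point has a C4-C7 distance of 2.03 Å at the transition state, set against a C4-C7 distance of 1.54 Å at the product end of the path. The blind forecast of 2.05 Å for C4-C7 at the transition state came out 0.02 Å too long, which counts as a hit. The carbon-oxygen bond shows a C8-O1 distance of 2.11 Å, set against a C8-O1 distance of 1.43 Å at the product end of the path. The blind forecast of 2.45 Å for C8-O1 at the transition state came out 0.34 Å too long. Motion at the saddle point is divided: C4-C7 makes up 68% of the stretching of the two forming bonds in the imaginary mode, and C8-O1 makes up 32% of the stretching of the two forming bonds in the imaginary mode.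

Charges are IAO charges and bond orders are Wiberg bond orders in the IAO basis, at B3LYP-D3(BJ)/def2-SVP. Of the two frontier orbital pairings, the gap from the HOMO of partner B to the LUMO of partner A at B3LYP-D3(BJ)/def2-SVP, 7.2 eV, is larger than the gap from the HOMO of partner A to the LUMO of partner B at B3LYP-D3(BJ)/def2-SVP, 4.6 eV. Between the partners, partner A has given up 0.27 e of charge at the transition state, and partner B has taken up 0.27 e of charge at the transition state. Bond orders at the saddle point then describe the new bonds: the bond order of C4-C7 at the transition state, 0.47, is larger than that of C8-O1, 0.30. In the framework of partner A the calculation shows a bond order of 1.35 for C6-C2 at the transition state, a bond order of 1.40 for C4-C6 and a bond order of 1.53 for C2-C8. The carbonyl of partner B has a bond order of 1.46 for C7-O1. At the transition state, C4-C7 is further along than C8-O1. C4-C7 stands at 47% of its change in bond order at the transition state, and C8-O1 stands at 32% of its change in bond order. On average the two forming bonds stand at 39% of their change in bond order. For the position of the transition state on the path, the blind forecast that the transition state would be central does not hold: the transition state is early.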